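In the reactant `C#[C:3]/[C:4](=[CH:8]/C)[NH2:7]`, C4 carries an amino group, whose nitrogen is N7, and an ethynyl group, attached through C3, and C4 is joined by a double bond to C8, which carries a methyl group and one hydrogen. The step as drawn is `C#[C:3]/[C:4](=[CH:8]/C)[NH2:7]>>C#[C:3][CH:8](C)[C-:4]=[NH2+:7]`. What is called its class here: steps of two public data sets, computed anew, whose bonds form, break and change in order between the same elements and in the same pattern as this one's.

Reactant and product are isomers, and the reactant carries no formal charge. Four labelled atoms take part: C3, C4, C8 and N7. C3 is the inner carbon of the carbon-carbon triple bond; that triple bond stands outside the bonds that change, and its outer carbon keeps its one hydrogen. The methyl group stays on C8, and N7 keeps its two hydrogens. What moves is the ethynyl group, from C4 to the neighbouring C8. The C4-C3 bond breaks and the C8-C3 bond forms, so one bond of each kind is involved. C4-C8 drops to a single bond, and C4-N7 rises to a double bond. At the saddle point, C3, C4 and C8 form a three-membered ring, and C4-N7 lies outside that ring.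

In the product, C8 bears the ethynyl group, the methyl group, one hydrogen and C4. C4 bears a formal negative charge and is bonded to C8 and N7. N7 bears a formal positive charge, so the two formal charges stand on adjacent atoms and the molecule as a whole is neutral.

On geometries from B3LYP-D3(BJ)/def2-SVP throughout: electronic energies in the gas phase, with barriers from the minimum at the reactant end of the path. 65.4 kcal/mol at B3LYP/def2-SVP, 65.1 kcal/mol at B3LYP-D3(BJ)/def2-SVP: this step's barrier moves by -0.3 kcal/mol between the two. For that change the class's median is -0.1 kcal/mol over 116 steps computed alike; eight of ten lie between -0.6 kcal/mol and +0.3 kcal/mol; this step lies inside that span. A small median move, -0.1 kcal/mol: what counts on a next step of this class computed alike is the allowance, 0.5 kcal/mol around the barrier at B3LYP/def2-SVP with the median added: it held in eight of ten or more of these steps. This step's own sum, 65.3 kcal/mol, misses its barrier at B3LYP-D3(BJ)/def2-SVP by 0.2 kcal/mol: within the allowance; without the median added the miss is 0.3 kcal/mol; this step is itself among the 116 steps counted.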